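`c1coc(/[CH:2]=[CH:7]/[CH:1]=[CH2:4])c1.O=C[C:8](Br)=[CH2:5]`

Six atoms stand in the ring of reacting atoms at the saddle point: C4, C1, C7, C2, C5 and C8. The diene `[CH2:4]=[CH:1]/[CH:7]=[CH:2]/c1ccco1` supplies C4, C1, C7 and C2, and the aldehyde `[CH2:5]=[C:8](Br)C=O` supplies C8 and C5. Two new bonds form, C4-C8 and C2-C5. C1-C7 rises to a double bond. C4-C1 drops to a single bond, C7-C2 drops to a single bond, and C8-C5 drops to a single bond as well. The furan ring stays on C2, while the bromine and the aldehyde group stay on C8. The transition state in the calculation is exo, with the aldehyde's carbonyl group s-cis to the reacting C8-C5 double bond.

As a synthetic chemist, I want to know what a barrier means once it carries the name of a level. The saddle point and the minima on both sides were optimised at B3LYP-D3(BJ)/def2-SVP. Every other level here is a single point on those same structures. How high is the barrier at the geometry's own level? What does each other level give for this saddle point, and how far does each stand from the first number?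

Energies are given in electronic energy at B3LYP-D3(BJ)/def2-SVP in the gas phase, unless something else is named, and a barrier is counted from the separated molecules. The calculation gives this step a 12.8 kcal/mol barrier in electronic energy above the separated molecules at B3LYP-D3(BJ)/def2-SVP in the gas phase.

Start with the names. One level keeps the functional and the basis set of the optimisation and lacks the dispersion term. That level has a 24.4 kcal/mol barrier in electronic energy above the separated molecules at B3LYP/def2-SVP//B3LYP-D3(BJ)/def2-SVP in the gas phase. Now keep the functional and the dispersion term and change the basis set. This setting has a 12.0 kcal/mol barrier in electronic energy above the separated molecules at B3LYP-D3(BJ)/6-31G(d)//B3LYP-D3(BJ)/def2-SVP in the gas phase. Next, go back to the first basis set and change the functional. That choice yields a 10.6 kcal/mol barrier in electronic energy above the separated molecules at PBE0-D3(BJ)/def2-SVP//B3LYP-D3(BJ)/def2-SVP in the gas phase. The remaining level differs in both functional and basis set. Its result is an 18.2 kcal/mol barrier in electronic energy above the separated molecules at ωB97M-V/def2-TZVP//B3LYP-D3(BJ)/def2-SVP in the gas phase.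

Now the product side of the step, with the levels in the same order. The geometry's own level has a -40.6 kcal/mol reaction energy in electronic energy between the separate, relaxed molecules of the two sides at B3LYP-D3(BJ)/def2-SVP in the gas phase. Then comes a -30.3 kcal/mol reaction energy in electronic energy between the separate, relaxed molecules of the two sides at B3LYP/def2-SVP//B3LYP-D3(BJ)/def2-SVP in the gas phase. Next stands a -40.7 kcal/mol reaction energy in electronic energy between the separate, relaxed molecules of the two sides at B3LYP-D3(BJ)/6-31G(d)//B3LYP-D3(BJ)/def2-SVP in the gas phase. After that comes a -50.4 kcal/mol reaction energy in electronic energy between the separate, relaxed molecules of the two sides at PBE0-D3(BJ)/def2-SVP//B3LYP-D3(BJ)/def2-SVP in the gas phase. The list closes with a -44.4 kcal/mol reaction energy in electronic energy between the separate, relaxed molecules of the two sides at ωB97M-V/def2-TZVP//B3LYP-D3(BJ)/def2-SVP in the gas phase.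

How far does each barrier stand from the one at the optimisation level? Set against B3LYP-D3(BJ)/def2-SVP, B3LYP/def2-SVP//B3LYP-D3(BJ)/def2-SVP raises the barrier, counted from the separated molecules, by 11.6 kcal/mol, both in electronic energy in the gas phase. For the change of basis set, set against B3LYP-D3(BJ)/def2-SVP, B3LYP-D3(BJ)/6-31G(d)//B3LYP-D3(BJ)/def2-SVP moves the barrier, counted from the separated molecules, by 0.8 kcal/mol, which counts as about the same, both in electronic energy in the gas phase. For the change of functional, set against B3LYP-D3(BJ)/def2-SVP, PBE0-D3(BJ)/def2-SVP//B3LYP-D3(BJ)/def2-SVP lowers the barrier, counted from the separated molecules, by 2.1 kcal/mol, both in electronic energy in the gas phase. For the remaining level, set against B3LYP-D3(BJ)/def2-SVP, ωB97M-V/def2-TZVP//B3LYP-D3(BJ)/def2-SVP raises the barrier, counted from the separated molecules, by 5.5 kcal/mol, both in electronic energy in the gas phase.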